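Which bonds have to be made and broken in `COC(OC)[C:10]1=[C:1](C(F)(F)F)[O:4][C:2](=[O:6])[C:8]1=[O:9]>>COC(OC)[C:10]([C:1](C(F)(F)F)=[O:4])=[C:8]=[O:9].[C-:2]#[O+:6]`?

As drawn, from left to right, this step is a loss of carbon monoxide from a furan-2,3-dione to an alpha-oxoketene.

What is the starting molecule? `COC(OC)[C:10]1=[C:1](C(F)(F)F)[O:4][C:2](=[O:6])[C:8]1=[O:9]` is a five-membered ring of four carbons and one oxygen. Going round it by the labels, the ring runs C10, C1, O4, C2, C8 and back to C10. C10 and C1 share the ring's one carbon-carbon double bond. C2 carries O6 as a carbonyl group, C8 carries O9 in the same way, and these two carbonyl carbons are bonded to each other.

Which bonds break? Two of them: O4-C2, which joins the ring oxygen to the carbonyl carbon C2, and C2-C8, which joins the two carbonyl carbons. Both end at C2. Once they are gone, C2 and O6 stand apart as `[C-]#[O+]`, and the ring is open. As drawn, no bond forms between atoms that were apart in the reactant: every other change is a change of order in a bond that is already there.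

What becomes of the bonds that remain? O4-C1 rises to a double bond, and O4 is now the oxygen of a carbonyl group on C1. C10-C1 drops to a single bond. C8-C10 rises to a double bond, and this gives the ketene unit of `COC(OC)[C:10](=[C:8]=[O:9])[C:1](=[O:4])C(F)(F)F`, with C10, C8 and O9 in a row. C2-O6 rises to a triple bond, drawn with a formal negative charge on C2 and a formal positive charge on O6.

What do the reacting atoms bear beyond the ring bonds? C1 carries a trifluoromethyl group on both sides of the arrow. C10 carries a dimethoxymethyl group, a carbon with two methoxy groups and one hydrogen, also on both sides of the arrow. In the open product, C10 is therefore bonded to three carbons: that of the dimethoxymethyl group, C1 and C8. C2 and C8 carry no substituent of their own, only their oxygens O6 and O9.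

Counted from the minimum at the reactant end of the path, the energies are electronic, at B3LYP-D3(BJ)/def2-SVP in the gas phase; how far a bond has come is measured by the share made of its change in Wiberg bond order from end to end of the path. This step's barrier is 25.6 kcal/mol and its reaction energy +10.9 kcal/mol. The saddle point has O4-C2 at 2.08 Å (bond order 0.23) and C2-C8 at 2.02 Å (bond order 0.40).

65%: so far, on the mean, the two breaking bonds have come at the saddle point; over 158 steps of the class, computed alike, the median is 69%, and the middle eight tenths run from 65% to 74%: this step lies at the lower edge of that span, within a point of its end. Of these steps the half with a reaction energy of +18.8 kcal/mol or under has its saddle points at a median of 67%, the other half at 72%: in this class the bonds have come less far at the saddle points of the less uphill steps; this step is of the less uphill half. Over 87 classes computed alike the classes' saddle points lie at a median of 27% in the most downhill third of the classes, by their median reaction energies (-107.9 kcal/mol to -31.5 kcal/mol), of 39% in the middle third and of 51% in the third at the uphill end (-9.5 kcal/mol to +39.7 kcal/mol); this step's class, at +18.8 kcal/mol, stands in the last third; for related steps textbooks know this direction, the more downhill the earlier the saddle point, as the Hammond postulate. Of every 100 steps of this step's class 78 have the bond in O4-C2's place further along at the saddle point, 0 the one in C2-C8's place, and in 22 the two are level or no call can be made; in this step O4-C2 is the further along. Within 5 points of the median of this step's class: there lie eight of ten or more of its steps, and so much a next step of the class has to allow for; less far the less uphill that next step is.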